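The bonds that have to be made and broken in `Fc1cc(F)cc([C@@H:3]2[CH:5]=[CH:4][CH:2]=[CH:9]2)c1>>Fc1cc(F)cc([C:3]2=[CH:5][CH:4]=[CH:2][CH2:9]2)c1` are the two bonds of H3 to the ring. H3-C9 forms. H3-C3 breaks. As drawn, from left to right, this step is a [1,5]-sigmatropic hydrogen shift. The reactant is a cyclopentadiene whose ring holds five carbon atoms. Going round that ring from the substituted carbon, the atoms run C3, C5, C4, C2, C9, and the ring closes from C9 back to C3. As drawn in the reactant, C3 is the one saturated ring carbon: it carries H3, the aryl group and its two ring neighbours, C5 and C9. The double bonds of the reactant lie between C5 and C4 and between C2 and C9, and one single bond, joining C4 to C2, separates them. Each of C5, C4, C2 and C9 carries one hydrogen atom. The aryl group on C3 is a benzene ring with two fluorine atoms, each meta to the carbon attached to C3; the two ortho positions and the para position hold hydrogen.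

H3 leaves C3 and arrives at C9, the ring neighbour of C3. The atom that gives up the hydrogen and the atom that takes it are directly bonded to each other, and the ring bond between them stays single on both sides as drawn. The four other ring bonds change their drawn order in the same step. C3-C5 rises to a double bond. C4-C2 rises to a double bond. C5-C4 drops to a single bond. C2-C9 drops to a single bond.

The product is again a cyclopentadiene, an isomer of the reactant, with the same ring and the aryl group still on C3. C3 now carries no hydrogen: it is a doubly bonded ring carbon. The saturated ring carbon of the product is C9, a methylene carbon that holds the former H3 and the hydrogen it already had. C5, C4 and C2 keep one hydrogen each. The double bonds now lie between C3 and C5 and between C4 and C2, separated by the single bond between C5 and C4. C9, the carbon that receives H3, bears hydrogen alone, as do its neighbour C2 and the atoms C4 and C5. The one substituent at the reacting atoms is the difluorophenyl group on C3, the carbon that gives up H3.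

Energies are electronic, at B3LYP-D3(BJ)/def2-SVP in the gas phase, counted from the minimum at the reactant end of the path; how far a bond has come means the share made of its change in Wiberg bond order between the path's two ends. This step's barrier is 23.0 kcal/mol and its reaction energy -7.7 kcal/mol. At the saddle point H3-C9 measures 1.34 Å (bond order 0.40) and H3-C3 measures 1.29 Å (bond order 0.46). 46%: so far, on the mean, the two forming and breaking bonds have come at the saddle point; over 508 steps of the class, computed alike, the median is 49%, and the middle eight tenths run from 47% to 51%: this step lies at the lower edge of that span, within a point of its end. These steps split at their median reaction energy, -3.4 kcal/mol: the half with the lower reaction energies has its saddle points at a median of 49%, the other half at 50%: within a point of each other: in this class the two halves do not part; this step is of the half with the lower reaction energies. Beside two other classes computed alike, from the most downhill on, each with its median reaction energy and the median of how far the bonds have come at its saddle points: a 1,3-dipolar cycloaddition of a nitrile sulfide to an alkyne, 205 steps: -75.4 kcal/mol, 18%; a Claisen-type [3,3]-sigmatropic rearrangement of an allyl vinyl or allyl aryl ether, sulfide or amine, 2,117 steps: -16.3 kcal/mol, 44%; this step's class, 508 steps: -3.4 kcal/mol, 49%. A next step of this step's class has 2 points to allow for around the class's median: eight of ten or more of its steps keep within that.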